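`C[C:5](=[CH2:7])[C:9](F)=[CH2:2].COC[CH:8]=[O:4]`

Fluorine sits on C9 and a methyl group on C5, the two inner carbons of the diene `[CH2:7]=[C:5](C)[C:9](=[CH2:2])F`, whose outer methylene ends are C2 and C7. This diene is common to all six members of the series. Its partner is always an aldehyde, with C8 as the carbonyl carbon and O4 as the carbonyl oxygen. Two bonds form, C2-C8 and C7-O4, and the reacting atoms make a ring of six atoms at the transition state. Written out with atom labels for the methoxymethyl member, the step is `C[C:5](=[CH2:7])[C:9](F)=[CH2:2].COC[CH:8]=[O:4]>>COC[C@H:8]1[CH2:2][C:9](F)=[C:5](C)[CH2:7][O:4]1`. In the drawn product, C9-C5 has risen to a double bond, while C2-C9, C5-C7 and C8-O4 have each dropped to a single bond. Fluorine stays on C9 and methyl stays on C5, both now on the new ring double bond.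

Only the group on C8 varies, which places the change directly on a reacting atom, at the carbon that takes up the new bond to C2 and that also carries O4. As drawn, the members fall into three sorts. In `C[CH:8]=[O:4]`, `CC[CH:8]=[O:4]` and `[O:4]=[CH:8]C1CC1`, the methyl, ethyl and cyclopropyl members, C8 bears a group of carbon and hydrogen alone. In `COC[CH:8]=[O:4]` the carbon attached to C8 carries a methoxy oxygen, which stands one carbon away from C8. In the last sort, heteroatoms are bound to the very carbon attached to C8: three fluorines in `O=CC(F)(F)F`, and a double-bonded oxygen and a methoxy group in `COC(=O)C=O`.

The forecaster thought that the diene would supply electrons and that the aldehyde would accept them. The forecaster reasoned that the barrier would depend mainly on how electron-poor C8 would be. It argued that the trifluoromethyl group would strip density from C8 through its three fluorines and would give the lowest barrier. The forecaster expected that the methoxycarbonyl group would come second, because its conjugation should lower the acceptor orbital but should also partly stabilise the reactant. The forecaster judged that the methoxymethyl group would give a middle barrier, because it should withdraw only by induction. The forecaster reasoned that the three alkyl groups would donate and would raise the barrier. It expected that methyl would come next, with ethyl just above it. The forecaster thought that cyclopropyl would have the highest barrier, because its bent ring bonds should donate into the carbonyl and should deactivate C8.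

The quantity to examine before the barriers is the energy of the whole reaction. Energies are given in electronic energy at ωB97M-V/def2-TZVP//B3LYP-D3(BJ)/def2-SVP in the gas phase, unless something else is named, and a barrier is counted from the separated molecules. In the calculation, for the overall step from diene and aldehyde to the six-membered ring, in rising order of the reaction energy in electronic energy between the separate, relaxed molecules of the two sides at ωB97M-V/def2-TZVP//B3LYP-D3(BJ)/def2-SVP in the gas phase: the trifluoromethyl member, -36.0 kcal/mol; the methoxycarbonyl member, -32.6 kcal/mol; the methoxymethyl member, -29.7 kcal/mol; the methyl member, -27.7 kcal/mol, and the ethyl member, -27.4 kcal/mol, about the same; the cyclopropyl member, -25.0 kcal/mol.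

With these values in view, the barriers can be set against them. Across the series the barrier in electronic energy above the separated molecules at ωB97M-V/def2-TZVP//B3LYP-D3(BJ)/def2-SVP in the gas phase goes up as the reaction energy in electronic energy between the separate, relaxed molecules of the two sides at ωB97M-V/def2-TZVP//B3LYP-D3(BJ)/def2-SVP in the gas phase goes up. The relation can also be put in numbers. A line through the 6 members gives the barrier in electronic energy above the separated molecules at ωB97M-V/def2-TZVP//B3LYP-D3(BJ)/def2-SVP in the gas phase a slope of 1.2 kcal/mol per kcal/mol against the reaction energy in electronic energy between the separate, relaxed molecules of the two sides at ωB97M-V/def2-TZVP//B3LYP-D3(BJ)/def2-SVP in the gas phase, with r squared 0.94 and a scatter of 1.2 kcal/mol. A sterner test sets one member aside and asks the others where it belongs. A line against the reaction energy in electronic energy between the separate, relaxed molecules of the two sides at ωB97M-V/def2-TZVP//B3LYP-D3(BJ)/def2-SVP in the gas phase that was fitted without the trifluoromethyl member puts the barrier in electronic energy above the separated molecules at ωB97M-V/def2-TZVP//B3LYP-D3(BJ)/def2-SVP in the gas phase of that member at 12.2 kcal/mol, which came out 3.5 kcal/mol too low.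

All six barriers can now stand side by side. The blind forecast that the barriers would rise in the order the trifluoromethyl member, the methoxycarbonyl member, the methoxymethyl member, the methyl member, the ethyl member and the cyclopropyl member holds as far as the calculation tells them apart: in rising order of the barrier in electronic energy above the separated molecules at ωB97M-V/def2-TZVP//B3LYP-D3(BJ)/def2-SVP in the gas phase: the trifluoromethyl member, 15.7 kcal/mol; the methoxycarbonyl member, 16.9 kcal/mol; the methoxymethyl member, 21.7 kcal/mol; the methyl member, 26.0 kcal/mol, and the ethyl member, 26.3 kcal/mol, about the same; the cyclopropyl member, 27.9 kcal/mol. Does the reaction energy go along with the barrier here?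

Among the six members, in every pair that differs in both, the lower barrier in electronic energy above the separated molecules at ωB97M-V/def2-TZVP//B3LYP-D3(BJ)/def2-SVP in the gas phase goes with the lower reaction energy between the separate, relaxed molecules of the two sides.

The geometry at the saddle point comes next. The optimised structures have C2-C8 measuring 1.97 Å at the transition state of the trifluoromethyl member, C2-C8 measuring 1.99 Å at the transition state of the methoxymethyl member and C2-C8 measuring 2.05 Å at the transition state of the methoxycarbonyl member. The three alkyl members show C2-C8 measuring 2.01 Å at the transition state of the methyl member, C2-C8 measuring 2.01 Å at the transition state of the ethyl member and C2-C8 measuring 2.01 Å at the transition state of the cyclopropyl member. And the C2-C8 distance at the transition state?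

Among the six members, in four of the eight pairs that differ in both, the lower barrier in electronic energy above the separated molecules at ωB97M-V/def2-TZVP//B3LYP-D3(BJ)/def2-SVP in the gas phase goes with the shorter C2-C8 distance at the transition state, in the other four with the longer: the two do not go one way together; in six further pairs the barrier differs though that distance does not.

Now the bond orders. The bond orders are of Wiberg's kind, in the IAO basis, at B3LYP-D3(BJ)/def2-SVP. For the bond to oxygen, in rising order of the share of its change in bond order that C7-O4 has made at the transition state: the trifluoromethyl member, 26%; the methoxymethyl member, 33%, and the ethyl member, 34%, and the methyl member, 35%, and the cyclopropyl member, 36%, and the methoxycarbonyl member, 37%, about the same. Turning to the trifluoromethyl member, C2-C8 has covered 49% of the way to its product bond order at the transition state of the trifluoromethyl member, and at the transition state of the trifluoromethyl member, C7-O4 is less advanced than C2-C8. That structure also has a synchronicity of 0.70 at the transition state of the trifluoromethyl member, and the transition state of the trifluoromethyl member is early. In the methoxycarbonyl member the computed structure has a synchronicity of 0.88 at the transition state of the methoxycarbonyl member, and the transition state of the methoxycarbonyl member is central. For the two remaining members with a settled comparison of the forming bonds, C2-C8 is further along than C7-O4 at the transition state of the methoxymethyl member, and C2-C8 is further along than C7-O4 at the transition state of the ethyl member.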